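`C[Si](C)(C)[N:2]=[N+:8]=[N-:7].C[C:5](C#N)=[CH2:4]>>C[Si](C)(C)[N:2]1[N:8]=[N:7][CH2:4][C@@:5]1(C)C#N`

`C[Si](C)(C)[N:2]=[N+:8]=[N-:7].C[C:5](C)=[CH2:4]>>C[Si](C)(C)[N:2]1[N:8]=[N:7][CH2:4][C:5]1(C)C`

The pair shown is made of two reactions of a single class: from left to right as drawn, a 1,3-dipolar cycloaddition of an azide to an alkene each time.

One swap separates the two: the cyano member has a cyano group on C5, and the methyl member has a methyl group there. Left-hand side of each reaction: two separate molecules. One is the azide, with the chain N2, N8, N7 and a trimethylsilyl group on N2. The other is an alkene, with C5 double-bonded to the methylene end C4 and carrying a methyl group next to the swapped group. Right-hand side: one molecule, a five-membered ring of N2, N8, N7, C4 and C5. For both reactions, two bonds are new: N2-C5 forms and N7-C4 forms, and these close the ring. N2-N8 drops to a single bond, and so does C5-C4. The formal charges on N8 and N7 are gone. The swapped group sits directly on an atom whose bonds change, on both sides. On the left, C5 is an alkene carbon. On the right, C5 is a ring carbon bonded to N2 and C4. That makes C5 a stereocentre in the cyano member's product, drawn as one enantiomer, while in the methyl member's product C5 bears two methyl groups.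

Two reaction energies within 1.0 kcal/mol of each other are too close to call; otherwise the more negative one is named as the lower; for both members the reaction energy is taken between the separate, relaxed molecules of the two sides, right-hand side less left-hand side; only the level changes; the reaction energies stay electronic and in the gas phase; the four numbers rest on the structures optimised at B3LYP-D3(BJ)/def2-SVP.

For the reaction energy at B3LYP/def2-SVP the calculation returns -8.2 kcal/mol for the cyano member and -10.8 kcal/mol for the methyl member, so that the methyl member lies 2.6 kcal/mol lower.

The reaction energies at B3LYP-D3(BJ)/def2-SVP are -17.9 kcal/mol (the cyano member) and -20.4 kcal/mol (the methyl member): the methyl member is lower in reaction energy by 2.5 kcal/mol.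

On paper, the methyl member's reaction forwards and the cyano member's backwards add up to an exchange, whose energy is the methyl member's reaction energy less the cyano member's.

The shifts from B3LYP/def2-SVP to B3LYP-D3(BJ)/def2-SVP are -9.7 kcal/mol (the cyano member) and -9.6 kcal/mol (the methyl member); with its sign, the difference is -2.6 kcal/mol before and -2.5 kcal/mol after the change, 0.1 kcal/mol apart.

From 505 reactions of this class 490 pairs were formed and counted: the median sizes are 7.2 kcal/mol for the shift of a reaction energy and 0.7 kcal/mol for the change of a difference; in eight pairs out of ten the change stays at 1.2 kcal/mol or less; for the 353 pairs that can be ranked at B3LYP/def2-SVP, the ranking at B3LYP-D3(BJ)/def2-SVP is the same in 310, reversed in none and too close to call in 43; this pair is part of that count.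

In the case of one more pair from this class, the difference at B3LYP/def2-SVP is kept as the estimate at B3LYP-D3(BJ)/def2-SVP, with 1.2 kcal/mol either way covering eight cases out of ten; in 310 of the 353 ranked pairs the lower member stays the same; single reaction energies are shifted at least twice as much, 7.2 kcal/mol against 0.7 kcal/mol in the median; the 1.2 kcal/mol reflects how the differences scatter, not how accurate either level is.

This pair: a change of 0.1 kcal/mol in the difference, within the 1.2 kcal/mol that covers eight pairs in ten; and the methyl member keeps the lower reaction energy from B3LYP/def2-SVP to B3LYP-D3(BJ)/def2-SVP.

How often such an estimate holds was counted on some computed cases of the class; for further cases it may hold less often.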